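`COC(=O)[C:6]1=[C:4](C(F)(F)F)[N:10](C)[C:5](=[O:7])[C:8]1=O>>COC(=O)[C:6](/[C:4](C(F)(F)F)=[N:10]/C)=[C:8]=O.[C-:5]#[O+:7]`

`COC(=O)[C:6]1=[C:4](c2cccnc2)[N:10](C)[C:5](=[O:7])[C:8]1=[O:2]>>COC(=O)[C:6](/[C:4](c1cccnc1)=[N:10]/C)=[C:8]=[O:2].[C-:5]#[O+:7]`

Each of the two reactions drawn here, read from left to right, is a loss of carbon monoxide from a pyrrole-2,3-dione to an imidoylketene.

The single change between the two structures is the group on C4: a trifluoromethyl group in the trifluoromethyl member, a 3-pyridyl ring in the 3-pyridyl member. The rest of the two reactants is identical. Each reactant holds a ring of five atoms, one nitrogen and four carbon. The ring runs through C6, C4, N10, C5 and C8, with a double bond between C6 and C4. C6 bears the methyl ester group, N10 a methyl group, C5 the carbonyl oxygen O7, and C8 another carbonyl oxygen. In both members two bonds break, N10-C5 and C5-C8, and no bond forms. C5 and O7 part from the ring as carbon monoxide, the one product common to both reactions, and C5-O7 becomes its triple bond. The ring opens to a chain, in which N10-C4 rises to a double bond, C6-C4 drops to a single bond and C8-C6 rises to a double bond. In this imidoylketene, C8 is the ketene carbon, C6 still carries the ester group, and N10 still carries its methyl group. The changed group sits on C4 in reactant and product. C4 belongs to neither broken bond, but it is bonded to N10, one end of N10-C5, and it is an end of both N10-C4 and C6-C4.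

Every barrier below is an electronic energy at B3LYP-D3(BJ)/def2-SVP; no lower barrier is named where the two lie within 1.0 kcal/mol; both members' barriers are counted from the reactant at its lowest located minimum; the energies in both media rest on the geometries optimised in the gas phase. In the gas phase the barrier is 43.3 kcal/mol for the trifluoromethyl member and 45.8 kcal/mol for the 3-pyridyl member, a gap of 2.5 kcal/mol with the trifluoromethyl member as the lower. In a conductor-like polarizable continuum model of toluene one finds a barrier of 45.3 kcal/mol for the trifluoromethyl member and of 48.6 kcal/mol for the 3-pyridyl member; between the two lies a gap of 3.3 kcal/mol, the trifluoromethyl member being the lower. Set against the gas phase, the conductor-like model of toluene moves the trifluoromethyl member's barrier by +2.0 kcal/mol and the 3-pyridyl member's by +2.8 kcal/mol; the gap, the 3-pyridyl member's barrier less the trifluoromethyl member's, goes from +2.5 kcal/mol to +3.3 kcal/mol: a move of 0.8 kcal/mol. With 252 pairs of 158 reactions of this class counted, 2.8 kcal/mol is the median size of a barrier's move and 0.3 kcal/mol that of a gap's; eight of ten gaps move by 0.7 kcal/mol or less; where the gap is called in the gas phase, in 186 pairs, the order holds in the conductor-like model of toluene in 181, turns in none and is too close to call in 5; the class's count takes in this pair too. With a further pair of the class in view, the gap in the conductor-like model of toluene is estimated as the gap in the gas phase, plus or minus 0.7 kcal/mol in eight cases of ten; a barrier by itself moves by 2.8 kcal/mol in the median, at least twice as far as a gap (0.3 kcal/mol); these numbers leave aside how near the continuum model comes to the truth. Here the gap moves by 0.8 kcal/mol, which is beyond the allowance of 0.7 kcal/mol; and the order stands: the lower barrier is the trifluoromethyl member's in the gas phase and in the conductor-like model of toluene.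

How often such an estimate holds was counted on some computed cases of the class; for further cases it may hold less often.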